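`Oc1ccc([C:6]([S:7][CH2:5][CH:8]=[CH2:9])=[CH2:3])cc1`

Two bonds do the real work here: C3-C9 forms and S7-C5 breaks. The starting material is `Oc1ccc([C:6]([S:7][CH2:5][CH:8]=[CH2:9])=[CH2:3])cc1`, an allyl vinyl sulfide whose vinyl carbon C6 also carries a hydroxyphenyl ring. Sulfur S7 links C6 to the allyl methylene C5, and the chain runs on through C8 to the terminal methylene C9. On the other side of C6 sits the terminal methylene C3.

Follow the atoms round. C3-C6 drops to a single bond, and C6-S7 rises to a double bond, so that C6 ends up as a thiocarbonyl carbon. In the allyl part, C8-C9 drops to a single bond and C5-C8 rises to a double bond. The product is `Oc1ccc([C:6](=[S:7])[CH2:3][CH2:9][CH:8]=[CH2:5])cc1`: the allyl group has been turned end for end and now hangs on carbon, with C5 as the new terminal methylene. The phenol ring is a spectator as drawn; none of its bonds changes.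

At the saddle point the reacting atoms C3, C6, S7, C5, C8 and C9 form a ring of six atoms, and the optimised structure has it as a boat. That geometry, and the minima on both sides of it, were found at B3LYP-D3(BJ)/def2-SVP; every other level named below is a single point on those structures.

What does a chemist want from this? How high is the barrier, and how much energy does the swap of a carbon-sulfur bond for a carbon-carbon bond return? And how far does each answer depend on the level that is asked?

A word on conventions before any energy: what follows is electronic energy at B3LYP-D3(BJ)/def2-SVP in the gas phase wherever nothing else is named, with each barrier counted from the reactant at its lowest located minimum. For the climb to the saddle point the calculation finds a 23.7 kcal/mol barrier in electronic energy above the reactant at its lowest located minimum at B3LYP-D3(BJ)/def2-SVP in the gas phase. Across the whole step it comes to a -6.8 kcal/mol reaction energy in electronic energy between the separate, relaxed molecules of the two sides at B3LYP-D3(BJ)/def2-SVP in the gas phase.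

Now the same structures at another level. The outcome is a 29.0 kcal/mol barrier in electronic energy above the reactant at its lowest located minimum at M06-2X/6-311+G(d,p)//B3LYP-D3(BJ)/def2-SVP in the gas phase, beside a -4.4 kcal/mol reaction energy in electronic energy between the separate, relaxed molecules of the two sides at M06-2X/6-311+G(d,p)//B3LYP-D3(BJ)/def2-SVP in the gas phase. As for the shift, going from B3LYP-D3(BJ)/def2-SVP to M06-2X/6-311+G(d,p)//B3LYP-D3(BJ)/def2-SVP, in electronic energy in the gas phase, raises the barrier, counted from the reactant at its lowest located minimum, by 5.2 kcal/mol.

Next comes a third level, which keeps that basis set. Here the step has a 30.9 kcal/mol barrier in electronic energy above the reactant at its lowest located minimum at ωB97X-D/6-311+G(d,p)//B3LYP-D3(BJ)/def2-SVP in the gas phase, with a -5.9 kcal/mol reaction energy in electronic energy between the separate, relaxed molecules of the two sides at ωB97X-D/6-311+G(d,p)//B3LYP-D3(BJ)/def2-SVP in the gas phase. Going from B3LYP-D3(BJ)/def2-SVP to ωB97X-D/6-311+G(d,p)//B3LYP-D3(BJ)/def2-SVP, in electronic energy in the gas phase, raises the barrier, counted from the reactant at its lowest located minimum, by 7.2 kcal/mol.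

The fourth level is left. It yields a 31.9 kcal/mol barrier in electronic energy above the reactant at its lowest located minimum at ωB97X-D/def2-TZVP//B3LYP-D3(BJ)/def2-SVP in the gas phase, and a -4.5 kcal/mol reaction energy in electronic energy between the separate, relaxed molecules of the two sides at ωB97X-D/def2-TZVP//B3LYP-D3(BJ)/def2-SVP in the gas phase. Going from B3LYP-D3(BJ)/def2-SVP to ωB97X-D/def2-TZVP//B3LYP-D3(BJ)/def2-SVP, in electronic energy in the gas phase, raises the barrier, counted from the reactant at its lowest located minimum, by 8.2 kcal/mol.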